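A: Every bond survives this step, and the start and the end carry one and the same drawing: `Clc1c(-c2c3ccccc3n[c:4]([C:6](=[O:1])[N:7]([CH3:5])[C@@H:3](CC)C)[n:2]2)cccc1`.

B: What happens here is a rotation around the bond from carbon to nitrogen of a tertiary amide.

A: Its atoms are C6 and N7. C6 bears the carbonyl oxygen O1 and joins through C4 to a quinazoline ring, where C4 sits between the two ring nitrogens, one of them N2. A chlorophenyl group hangs on the far edge of that ring. N7 carries a methyl group, C5, and a sec-butyl group attached through its stereocentre, C3.

B: A neural network potential named OrbMol v2 supplied energies and coordinates. Which neighbour of N7 faces the oxygen?

A: The side of O1 is held by C5 at the outset and by C3 at the finish. How do those neighbours stand at the top?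

B: At the top both groups on N7 lean toward O1, one on each face of the carbonyl plane. The torsion angle O1-C6-N7-C3 reads 65° at the top, against about -175° at the outset and about 10° at the finish. At the top the torsion angle O1-C6-N7-C5 comes to -68°; it is about 0° at the outset and about 175° at the finish.

A: Does N7 keep its bonds in one plane, and does the axis stretch?

B: The total of the bond angles around N7 goes from 360° at the outset to about 340° at the top and to 359° at the finish. C6-N7 is 1.35 Å at the outset, 1.42 Å at the top and 1.36 Å at the finish.

A: Does the carbonyl respond?

B: C6-O1 comes to 1.20 Å at the top, against 1.22 Å at the outset and 1.22 Å at the finish. C6-C4 is 1.51 Å at all three points.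

A: Does the ring stay still?

B: The group joined through C6-C4 turns as well. The tilt about C6-C4, counted from flat, moves from about 80° through about 45° at the top to about 75°.

A: What does the crossing cost?

B: Counting starts at the starting form, in gas-phase electronic energy. The crossing demands a barrier of 19.6 kcal/mol. The path was traced from one starting conformer.

A: And where does the finish sit?

B: The end lies 1.7 kcal/mol above the start. From there the molecule faces a barrier of 17.9 kcal/mol for the way back.

A: What stands behind those energies?

B: OrbMol v2 mimics ωB97M-V in def2-TZVPD.

A: Was the other route over the top followed?

B: Only one of the two paths over the top was followed.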